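The bonds to be made and broken stand in the drawn reaction: `C[C:2]#[N+:9][CH2-:4].CS[C:1](C)=[CH2:8]>>CS[C@@:1]1(C)[CH2:4][N:9]=[C:2](C)[CH2:8]1`. C2-C8 and C4-C1 form, C8-C1 drops to a single bond, and C2-N9 drops to a double bond. The step drawn here, read from left to right, is a 1,3-dipolar cycloaddition of a nitrile ylide to an alkene.

In the ylide, C4 is the methylene end and bears the formal negative charge, N9 bears the formal positive charge, and C2 carries a methyl group. In the alkene, C8 is the terminal methylene carbon, and C1 carries a methyl group and a methylthio group. The product ring runs through C1, C4, N9, C2 and C8, which makes five atoms, and it holds one carbon-nitrogen double bond. Neither formal charge remains in the drawn product.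

The saddle point and the minima on both sides were optimised at B3LYP-D3(BJ)/def2-SVP, and each other level in this account is a single point on those geometries. How high is the saddle point above the two reactants? How far does that number differ from level to level? What does the closure of the ring come to in energy at each of them?

The setting, unless another is named: electronic energy, B3LYP-D3(BJ)/def2-SVP, the gas phase; a barrier is measured from the separated molecules. For the optimised saddle point, the calculation finds a 3.5 kcal/mol barrier at B3LYP-D3(BJ)/def2-SVP in the gas phase, in electronic energy, above the separated molecules. Taking the levels one functional after another, the first single point returns a 9.4 kcal/mol barrier at B3LYP/6-31G(d)//B3LYP-D3(BJ)/def2-SVP in the gas phase, in electronic energy, above the separated molecules. The second single point returns a 4.2 kcal/mol barrier at PBE0-D3(BJ)/def2-TZVP//B3LYP-D3(BJ)/def2-SVP in the gas phase, in electronic energy, above the separated molecules.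

Now the reaction energy, taken from the two reactants to the ring `CS[C@@]1(C)CN=C(C)C1`. On the optimised minima, the calculation yields a -71.3 kcal/mol reaction energy at B3LYP-D3(BJ)/def2-SVP in the gas phase, in electronic energy, between the separate, relaxed molecules of the two sides. The first single point brings a -65.9 kcal/mol reaction energy at B3LYP/6-31G(d)//B3LYP-D3(BJ)/def2-SVP in the gas phase, in electronic energy, between the separate, relaxed molecules of the two sides. The second brings a -77.4 kcal/mol reaction energy at PBE0-D3(BJ)/def2-TZVP//B3LYP-D3(BJ)/def2-SVP in the gas phase, in electronic energy, between the separate, relaxed molecules of the two sides.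

How far does each single-point barrier stand from the barrier at the level of the geometry? Set against B3LYP-D3(BJ)/def2-SVP, B3LYP/6-31G(d)//B3LYP-D3(BJ)/def2-SVP raises the barrier, counted from the separated molecules, by 5.9 kcal/mol, both in electronic energy in the gas phase. Set against B3LYP-D3(BJ)/def2-SVP, PBE0-D3(BJ)/def2-TZVP//B3LYP-D3(BJ)/def2-SVP moves the barrier, counted from the separated molecules, by 0.7 kcal/mol, which counts as about the same, both in electronic energy in the gas phase.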